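`C/[C:1](O[C:7](=O)[NH2:6])=[CH:9]\N`

Bonds to make and break: C7-C1, N6-C9 and C7-N6, all in `C/[C:1](O[C:7](=O)[NH2:6])=[CH:9]\N>>C[C:1]1([CH:9](N)[NH2:6])O[C:7]1=O`. A class here gathers steps in which the same bonds change; in this step a carbon-carbon bond forms, a carbon-nitrogen bond forms, a carbon-nitrogen bond breaks and a carbon-carbon double bond becomes a single bond; its fellow members are steps that start from one molecule, from two public data sets, recomputed here. The sorting looks at the changing bonds and at which of them share an atom, at nothing beyond in the molecule; the members hold up to 10 non-hydrogen atoms.

Reactant: one open-chain molecule, with no ring in it. C1 and C9 are the two ends of its carbon-carbon double bond. C1 carries a methyl group and an oxygen, and that oxygen links on to C7. C9 carries one hydrogen and an amino group, whose nitrogen has no label. C7 is the carbonyl carbon of a carbamate group: besides the oxygen to C1 it has a double-bonded oxygen and N6, an amino nitrogen with two hydrogens. The changes, all in the same step: C7-N6 breaks, N6-C9 forms, C7-C1 forms and C1-C9 drops to a single bond. At the saddle point the reacting atoms C1, C7, N6 and C9 form a ring of four atoms. New in the product is a three-membered ring of C1, C7 and the oxygen between them, with C7 as a ring carbonyl carbon that bears no nitrogen. C1 now has four non-hydrogen neighbours: the methyl group, the ring oxygen, C7 and C9. C9 now bears two amino groups, N6 being one of them, along with its one hydrogen.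

Both barriers are electronic energies in the gas phase, counted from the minimum at the reactant end of the path, on geometries from B3LYP-D3(BJ)/def2-SVP. -1.2 kcal/mol: by so much this step's barrier moves from B3LYP-D3(BJ)/def2-SVP, 68.6 kcal/mol, to ωB97M-V/def2-TZVP, 67.4 kcal/mol. For that change the class's median is -1.7 kcal/mol over 182 steps computed alike; eight of ten lie between -3.8 kcal/mol and +2.4 kcal/mol; this step lies inside that span. The class moves by -1.7 kcal/mol in the median, by less than its allowance; on a single step the median may help or not; the barrier at ωB97M-V/def2-TZVP of a next step computed alike is estimated by its barrier at B3LYP-D3(BJ)/def2-SVP with the class's median added, give or take 4.1 kcal/mol: eight of ten or more of the counted steps lay inside. Left as it stands, this step's 68.6 kcal/mol at B3LYP-D3(BJ)/def2-SVP lies 1.2 kcal/mol from its barrier at ωB97M-V/def2-TZVP; with the median added the sum reads 66.9 kcal/mol and misses by 0.5 kcal/mol: within the allowance. This step is itself among the 182 steps counted.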